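Question: for the step `n1cccnc1-c1c[c:3]([O-:7])n2nc(c(c2n1)-c1ccc(Cl)cc1)C.C[CH2:5][Br:9]>>c1(-c2ncccn2)c[c:3]([O:7][CH2:5]C)n2nc(c(c2n1)-c1ccc(Cl)cc1)C.[Br-:9]`, what does "the barrier" mean, and how high is it?

Answer: O7-C5 forms and C5-Br9 breaks. In the substrate O7 stands on C3 of the fused ring system and bears the negative formal charge; in the bromoethane C5 is the methylene carbon, bonded to Br9. In the products O7 is an ether oxygen bonded to both C3 and C5, and Br9 is a bromide ion bearing the negative charge. In kind, the step is a halide displacement at carbon by an aryloxide.

How high is the saddle point between these two sides? What happens to the number when the kind of energy changes, and what happens when the count begins somewhere else?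

As a convention, the measure is gas-phase electronic energy, from the separated molecules, save where noted. The coordinates and energies were produced by OrbMol v2 (a neural network potential). The reaction as drawn has a barrier of 11.8 kcal/mol, in electronic energy, above the separated molecules. The barrier belongs to one starting conformer.

The treatment of low modes after Grimme gives each vibration an entropy between that of a harmonic oscillator and that of a free rotor, closer to the rotor the softer the vibration, while zero-point energy and enthalpy stay harmonic. In free energy (low modes after Grimme, at 298 K and 1 atm), the barrier from the isolated molecules is 12.8 kcal/mol higher than in electronic energy. The step then has a barrier of 24.6 kcal/mol, in free energy, above the separated molecules.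

And what happens when the two reactants are counted as one bound pair? Here the step has a barrier of 23.0 kcal/mol, in electronic energy, above the partners' complex. Counting from the complex of the two partners instead of the separate molecules puts 11.2 kcal/mol on the electronic barrier. Beside it stands a barrier of 24.0 kcal/mol, in free energy, above the complex of both partners. The potential aims to copy ωB97M-V with def2-TZVPD.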